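On the left of `C[C:5](C)=[O+:7][CH2:9][C@@H:2](C(F)(F)F)[CH:8]=[CH2:1]>>C[C:5](C)([CH2:1]/[CH:8]=[CH:2]/C(F)(F)F)[O+:7]=[CH2:9]`, C5 carries two methyl groups and is double-bonded to the positively charged O7. O7 is joined to the methylene carbon C9, and C9 is joined to C2. C2 carries the trifluoromethyl group and a hydrogen, and it also bears the vinyl group, with C8 double-bonded to the methylene end C1. On the right, the two methyl groups still sit on C5 and the trifluoromethyl group still sits on C2, while C9 has become a methylene end on the charged oxygen.

So C5-C1 forms and C9-C2 breaks. C5-O7 drops to a single bond and O7-C9 rises to a double bond. C2-C8 rises to a double bond and C8-C1 drops to a single bond. The step drawn here, read from left to right, is a gas-phase 2-oxonia-Cope rearrangement of an isolated homoallyl oxocarbenium ion. At the saddle point, the reacting atoms form a ring of six atoms, in a chair.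

Anyone planning around this ion has two questions. How high is the barrier to this reorganisation? And how far apart do different levels of theory put that figure?

The level is B3LYP-D3(BJ)/def2-SVP in the gas phase and the energies are given in electronic energy, unless something else is named; a barrier is counted from the reactant at its lowest located minimum. The saddle point and the minima on both sides were optimised at B3LYP-D3(BJ)/def2-SVP, and every other level here is a single point on those geometries. The optimisation level itself gives a 17.6 kcal/mol barrier in electronic energy above the reactant at its lowest located minimum at B3LYP-D3(BJ)/def2-SVP in the gas phase. The first single point brings a 17.8 kcal/mol barrier in electronic energy above the reactant at its lowest located minimum at B3LYP/6-31G(d)//B3LYP-D3(BJ)/def2-SVP in the gas phase. The second one brings a 17.4 kcal/mol barrier in electronic energy above the reactant at its lowest located minimum at M06-2X/6-311+G(d,p)//B3LYP-D3(BJ)/def2-SVP in the gas phase.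

Now the cost of the whole step, from the ion on the left to the ion on the right. The optimisation level has a reaction energy in electronic energy between the separate, relaxed molecules of the two sides at B3LYP-D3(BJ)/def2-SVP in the gas phase that comes to 16.3 kcal/mol. The first single point has a reaction energy in electronic energy between the separate, relaxed molecules of the two sides at B3LYP/6-31G(d)//B3LYP-D3(BJ)/def2-SVP in the gas phase that comes to 17.5 kcal/mol. The second one has a reaction energy in electronic energy between the separate, relaxed molecules of the two sides at M06-2X/6-311+G(d,p)//B3LYP-D3(BJ)/def2-SVP in the gas phase that comes to 17.3 kcal/mol.

Back to the barrier, and to the gap between each single point and the optimisation level. Taking the levels in the same order, in electronic energy in the gas phase, the change from B3LYP-D3(BJ)/def2-SVP to B3LYP/6-31G(d)//B3LYP-D3(BJ)/def2-SVP moves the barrier, counted from the reactant at its lowest located minimum, by 0.2 kcal/mol, which counts as about the same. For the remaining level, in electronic energy in the gas phase, the change from B3LYP-D3(BJ)/def2-SVP to M06-2X/6-311+G(d,p)//B3LYP-D3(BJ)/def2-SVP moves the barrier, counted from the reactant at its lowest located minimum, by 0.2 kcal/mol, which counts as about the same.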